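The question: what number does "the barrier" stand for in the following step, given that one saddle point can be quoted in several correct ways?

The structures as drawn are `c12cc([c:9]([O-:2])c(c1oc(cc2CCCC)=O)C)-c1ccnc2nnnn12.[CH3:5][Cl:6]>>c1c(=O)oc2c([c:9]([O:2][CH3:5])c(-c3n4c(nnn4)ncc3)cc2c1CCCC)C.[Cl-:6]`. O2 carries the formal negative charge and sits on the ring carbon C9. One ring neighbour of C9 bears a methyl group, and the other bears a fused nitrogen heterocycle. On the other reactant, C5 is a methyl carbon bonded to Cl6. In the product, O2-C5 is a new bond, C5-Cl6 is lost, and Cl6 stands alone as the anion.

In kind, the step is a substitution of halide by an aryloxide.

How high does the saddle point between these two sides lie? In which kind of energy is that height given, and from which zero is it counted?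

For the answer, barriers count from the separated molecules, as gas-phase electronic energy, unless said otherwise. The source of energies and geometries is OrbMol v2 (a neural network potential). The saddle point stands at a barrier of 19.1 kcal/mol, in electronic energy, above the separated molecules. The path started from a single starting conformer.

Next comes the kind of energy. The treatment of low modes after Grimme gives each vibration an entropy between that of a harmonic oscillator and that of a free rotor, lying closer to the rotor the softer the vibration, while zero-point energy and enthalpy stay harmonic. In free energy (298 K, 1 atm, low modes after Grimme), the barrier counted from the separate molecules lies 12.5 kcal/mol higher than in electronic energy. The figure in this kind of energy is a barrier of 31.6 kcal/mol, in free energy, above the isolated molecules.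

From where, finally, is the barrier counted? The electronic barrier is 6.1 kcal/mol higher from the two partners' complex than from the isolated molecules. That second count gives a barrier of 25.2 kcal/mol, in electronic energy, above the complex of both partners. Its counterpart in free energy is a barrier of 27.5 kcal/mol, in free energy, above the complex of the two partners. The potential approximates ωB97M-V/def2-TZVPD.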